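`NC(=O)/[C:10]([CH:1]=[CH2:4])=[CH:7]/[CH:11]=[CH:3]\[CH3:5]`

On the carbon C10 of `NC(=O)/[C:10]([CH:1]=[CH2:4])=[CH:7]/[CH:11]=[CH:3]\[CH3:5]` sit an amide group and a vinyl arm, and the double bond C7-C10 joins that carbon to the chain. Three double bonds run along this chain: C1-C4, C7-C10 and C3-C11. Beyond C3 stands the methyl carbon C5, which holds the hydrogen H5 that moves on both paths. The amide group and the vinyl arm therefore share one carbon, and the methyl group stands at the opposite end of the chain.

The fork lies in where H5 lands. The one-seven hydrogen shift to EZ-alkenes is drawn as `NC(=O)/[C:10]([CH:1]=[CH2:4])=[CH:7]/[CH:11]=[CH:3]\[CH3:5]>>NC(=O)[C:10](=[CH:1]/[CH3:4])/[CH:7]=[CH:11]\[CH:3]=[CH2:5]`. Here H5-C5 breaks and H5-C4 forms at the end of the vinyl arm. C5-C3, C11-C7 and C10-C1 rise to double bonds, while C3-C11, C7-C10 and C1-C4 drop to single bonds. The one-five hydrogen shift to Z-alkene is drawn as `C=C/[C:10](C(N)=O)=[CH:7]\[CH:11]=[CH:3]/[CH3:5]>>C=C[C@H:10](C(N)=O)/[CH:7]=[CH:11]\[CH:3]=[CH2:5]`. On this path H5-C5 breaks as well, and H5-C10 forms on the carbon that holds the amide group. C5-C3 and C11-C7 rise to double bonds, while C3-C11 and C7-C10 drop to single bonds. In this product C10 bears the former H5, the amide group, the vinyl arm and C7.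

The forecaster reasoned that the seven-carbon span of the one-seven shift could twist into a shallow helix, while the one-five shift would have to bend the diene into a tight geometry. It reasoned that C10 would stay trigonal on the one-seven path, and that the amide would stay conjugated with the new triene. On the one-five path the forecaster expected a tetrahedral C10 and a carbonyl that would lose its conjugation. The forecaster expected that the one-seven path would have the lower barrier, and it guessed a figure for the gap.

What follows is electronic energy at ωB97M-V/def2-TZVP on geometries from B3LYP-D3(BJ)/def2-SVP in the gas phase, with each barrier counted from the reactant at its lowest located minimum, wherever nothing else is named. First, the order of the two barriers. The blind forecast that the one-seven hydrogen shift to EZ-alkenes path would have the lower barrier holds: the barrier in electronic energy above the reactant at its lowest located minimum at ωB97M-V/def2-TZVP//B3LYP-D3(BJ)/def2-SVP in the gas phase on the one-seven hydrogen shift to EZ-alkenes path, 27.3 kcal/mol, is lower than that on the one-five hydrogen shift to Z-alkene path, 41.1 kcal/mol. The blind forecast of 7.0 kcal/mol for the gap by which the one-seven hydrogen shift to EZ-alkenes path would lie below the other, both barriers taken in electronic energy above the reactant at its lowest located minimum at ωB97M-V/def2-TZVP//B3LYP-D3(BJ)/def2-SVP in the gas phase, came out 6.8 kcal/mol too small.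

Attention now turns to the moving hydrogen at each saddle point. The optimised geometry has lengths of 1.38 Å for H5-C4 and 1.37 Å for H5-C5 at the transition state of the one-seven hydrogen shift to EZ-alkenes path. As to the measure of progress, the bond orders are of Wiberg's kind, in the IAO basis, at B3LYP-D3(BJ)/def2-SVP. At the transition state of the one-seven hydrogen shift to EZ-alkenes path, H5-C5 and H5-C4 are about equally far along. Turning to the one-five hydrogen shift to Z-alkene, the saddle point carries H5 toward C10, and its geometry has lengths of 1.46 Å for H5-C10 and 1.43 Å for H5-C5 at the transition state of the one-five hydrogen shift to Z-alkene path. The transition state of this path is s-trans: the oxygen of the non-reacting carbonyl group on C10 lies on the side of its bond to C10 away from the double bond C7-C10.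

With both saddle points in view, the one-seven hydrogen shift to EZ-alkenes path is favoured over the one-five hydrogen shift to Z-alkene path, of the paths computed, and the barrier in electronic energy above the reactant at its lowest located minimum at ωB97M-V/def2-TZVP//B3LYP-D3(BJ)/def2-SVP in the gas phase of the one-five hydrogen shift to Z-alkene path lies 13.8 kcal/mol above that of the one-seven hydrogen shift to EZ-alkenes path. On the position of the saddle points along their paths, the transition state is central in both paths. The two paths are about the same in the mean share of their change in bond order that the two forming and breaking bonds have made and the synchronicity, all at the transition state. For the bond to the departing hydrogen, H5-C5 at the transition state of the one-seven hydrogen shift to EZ-alkenes path, 1.37 Å, is shorter than that bond at the transition state of the one-five hydrogen shift to Z-alkene path, 1.43 Å. At the product end of each path, the reaction energy in electronic energy between the reactant and the product, each at its lowest located minimum at ωB97M-V/def2-TZVP//B3LYP-D3(BJ)/def2-SVP in the gas phase on the one-seven hydrogen shift to EZ-alkenes path, -1.8 kcal/mol, is lower than that on the one-five hydrogen shift to Z-alkene path, 5.2 kcal/mol. For the method that supplied the geometries, the barrier in electronic energy above the reactant at its lowest located minimum at B3LYP-D3(BJ)/def2-SVP in the gas phase on the one-seven hydrogen shift to EZ-alkenes path, 21.6 kcal/mol, is lower than that on the one-five hydrogen shift to Z-alkene path, 39.6 kcal/mol.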